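`COC(=O)[N-:7][N+:5](C)=[CH2:2].Fc1cc(F)cc([C:3]#[CH:6])c1`

How much does it matter for this ring closure whether the carbonyl group on N7 carries a methoxy group or a trifluoromethyl group?

Start with the drawing of the methoxy member, `COC(=O)[N-:7][N+:5](C)=[CH2:2].Fc1cc(F)cc([C:3]#[CH:6])c1>>COC(=O)[N:7]1[N:5](C)[CH2:2][C:3](c2cc(F)cc(F)c2)=[CH:6]1`. N7 bears a carbonyl group that ends in the methoxy group, and N5 beside it bears a methyl group and the methylene end C2. In the trifluoromethyl member, `[CH2:2]=[N+:5](C)[N-:7]C(=O)C(F)(F)F`, the trifluoromethyl group stands on that carbonyl carbon in place of the methoxy group. The alkyne `[CH:6]#[C:3]c1cc(F)cc(F)c1` stays the same in both: C3 carries the difluorophenyl ring, and C6 is the terminal carbon with its hydrogen. Two bonds form, C2-C3 and N7-C6. The changed group is attached to the carbonyl carbon, and that carbon is attached to N7, one of the atoms that gains a bond.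

The forecaster reasoned that the filled orbital on N7 would attack the empty orbital of the alkyne. The forecaster reasoned that the barrier should depend on how available the electron density on N7 was. The forecaster judged that the trifluoroacetyl group would pull charge away from N7 more completely. The alkoxy oxygen of the other group was expected to blunt that pull and leave N7 more nucleophilic. The forecaster concluded that the methoxy member would have the lower barrier, and it guessed the size of the gap.

Unless something else is named, an energy here is an electronic energy at ωB97M-V/def2-TZVP on geometries from B3LYP-D3(BJ)/def2-SVP in the gas phase and a barrier is counted from the separated molecules. On the order of the two members, the blind forecast that the methoxy member would have the lower barrier holds: the barrier in electronic energy above the separated molecules at ωB97M-V/def2-TZVP//B3LYP-D3(BJ)/def2-SVP in the gas phase for the trifluoromethyl member, 11.0 kcal/mol, is higher than that for the methoxy member, 8.4 kcal/mol. The blind forecast of 2.5 kcal/mol for the gap by which the methoxy member would lie below the other, both barriers taken in electronic energy above the separated molecules at ωB97M-V/def2-TZVP//B3LYP-D3(BJ)/def2-SVP in the gas phase, came out 0.1 kcal/mol too small, which counts as a hit. In the calculation, the barrier in electronic energy above the separated molecules at ωB97M-V/def2-TZVP//B3LYP-D3(BJ)/def2-SVP in the gas phase of the trifluoromethyl member lies 2.6 kcal/mol above that of the methoxy member.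

Now look at the two transition states. The bond to ask about now is N7-C6, which ends on the atom that carries the carbonyl group. N7-C6 at the transition state of the trifluoromethyl member, 2.25 Å, is longer than that bond at the transition state of the methoxy member, 2.18 Å. Distance is one measure of progress, and bond order is another. By bond order is meant the Wiberg bond order in the IAO basis, at B3LYP-D3(BJ)/def2-SVP. The share of its change in bond order that N7-C6 has made at the transition state of the methoxy member, 26%, and that at the transition state of the trifluoromethyl member, 25%, are about the same.

At the other end of the forming ring stands C2-C3. C2-C3 at the transition state of the methoxy member, 2.29 Å, is longer than that bond at the transition state of the trifluoromethyl member, 2.18 Å. C2-C3 stands at 28% of its change in bond order at the transition state of the methoxy member, and C2-C3 stands at 33% of its change in bond order at the transition state of the trifluoromethyl member. At the transition state of the methoxy member, C2-C3 and N7-C6 are about equally far along. Seen along the whole path, the transition state is early in both members.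

The step ends in the ring, and there the reaction energy in electronic energy between the separate, relaxed molecules of the two sides at ωB97M-V/def2-TZVP//B3LYP-D3(BJ)/def2-SVP in the gas phase for the trifluoromethyl member, -59.0 kcal/mol, is higher than that for the methoxy member, -64.5 kcal/mol.

Does the N7-C6 distance at the transition state go along with the barrier in this pair?

In this pair the lower barrier in electronic energy above the separated molecules at ωB97M-V/def2-TZVP//B3LYP-D3(BJ)/def2-SVP in the gas phase goes with the shorter N7-C6 distance at the transition state.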